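The same two molecules, the nitrile oxide `C[C:8]#[N+:6][O-:9]` and the alkene `CO/[CH:1]=[CH:2]/C#N`, stand at the start of both paths discussed here, and the paths differ in one thing: how the ends of the one meet the ends of the other. The nitrile oxide offers carbon C8, which carries the methyl group, and oxygen O9. The alkene offers C1, which carries the methoxy group, and C2, which carries the cyano group. Each path makes one new carbon-carbon bond and one new carbon-oxygen bond; what differs is which alkene carbon takes which partner.

On the path with the cyano-bearing carbon at oxygen, C8-C1 and O9-C2 form, and the product is `CO[C@H:1]1[C:8](C)=[N:6][O:9][C@@H:2]1C#N`. Here C1 keeps the methoxy oxygen as its only oxygen, and C2 is bonded to the ring oxygen O9. On the path with the cyano-bearing carbon at carbon, C8-C2 and O9-C1 form, and the product is `CO[C@@H:1]1[O:9][N:6]=[C:8](C)[C@H:2]1C#N`. Here C1 carries two oxygen atoms, the methoxy oxygen and O9, and C2 stands between C1 and C8. Each product holds a ring of five atoms: C1, C2, C8, N6 and O9. On either path C1-C2 drops to a single bond and C8-N6 drops to a double bond.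

Throughout, by bond order is meant the Wiberg bond order in the IAO basis, at B3LYP-D3(BJ)/def2-SVP. Four questions are open. How far has each new bond come at each transition state? How even is each pair of new bonds? How high is each barrier from the common start? And what separates the two transition states?

At the transition state of either path, the reacting atoms form a ring of five atoms. Start with the pairing of C8 with C1 and O9 with C2. In this structure, C8-C1 has made 41% of its change in bond order at the transition state of the cyano-bearing carbon at oxygen path. For the partner bond, O9-C2 has made 24% of its change in bond order. For the pair, the two forming bonds have made 33% of their change in bond order on average. The balance between the two comes out as a synchronicity of 0.74 at the transition state of the cyano-bearing carbon at oxygen path.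

Turn now to the other pairing, in which C8 meets C2 and O9 meets C1. In this structure, C8-C2 has made 31% of its change in bond order at the transition state of the cyano-bearing carbon at carbon path. For the partner bond, O9-C1 has made 24% of its change in bond order. For the pair, the two forming bonds have made 27% of their change in bond order on average. The balance between the two comes out as a synchronicity of 0.87 at the transition state of the cyano-bearing carbon at carbon path.

How high are the two barriers? Barriers are counted from the separated molecules; unless something else is named they are given in electronic energy, in the gas phase, at ωB97M-V/def2-TZVP//B3LYP-D3(BJ)/def2-SVP. In the calculation, going from the cyano-bearing carbon at carbon path to the cyano-bearing carbon at oxygen path raises the barrier in electronic energy above the separated molecules at ωB97M-V/def2-TZVP//B3LYP-D3(BJ)/def2-SVP in the gas phase by 7.4 kcal/mol, from 12.1 kcal/mol to 19.5 kcal/mol. On these computed barriers, the cyano-bearing carbon at carbon path is favoured over the cyano-bearing carbon at oxygen path, of the paths computed.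

What sets the two transition states apart? Where the saddle points stand along their paths comes up for a start: the transition state is early in both paths. How far have the forming bonds come in each structure, set side by side? The mean share of their change in bond order that the two forming bonds have made at the transition state of the cyano-bearing carbon at carbon path, 27%, is smaller than that at the transition state of the cyano-bearing carbon at oxygen path, 33%. And how even is each pair? The synchronicity at the transition state of the cyano-bearing carbon at carbon path, 0.87, is larger than that at the transition state of the cyano-bearing carbon at oxygen path, 0.74. Which new bond has come further on the path with the cyano-bearing carbon at oxygen? In the optimised structure, at the transition state of the cyano-bearing carbon at oxygen path, O9-C2 is less advanced than C8-C1.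

The two products are different molecules, and each has its own energy relative to the starting structures. What does the pairing do to that energy? The reaction energy in electronic energy between the separate, relaxed molecules of the two sides at ωB97M-V/def2-TZVP//B3LYP-D3(BJ)/def2-SVP in the gas phase on the cyano-bearing carbon at oxygen path, -36.3 kcal/mol, is higher than that on the cyano-bearing carbon at carbon path, -46.3 kcal/mol. A second pair of barriers remains: the barrier in electronic energy above the separated molecules at B3LYP-D3(BJ)/def2-SVP in the gas phase on the cyano-bearing carbon at oxygen path, 14.4 kcal/mol, is higher than that on the cyano-bearing carbon at carbon path, 8.5 kcal/mol.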